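Start with what you can read off the drawing: `N#CC[C:6]#[N+:2][N-:9][C:4]1=[C:7]([CH3:1])CCCC1>>N#CC/[CH:6]=[N:2]/[N:9]=[C:4]1/CCCC[C:7]1=[CH2:1]`. Which groups sit at the reacting atoms? On C6 you find a cyanomethyl group, and C1 is a methyl carbon on the ring carbon C7, with H1 as one of its three hydrogens. As drawn, from left to right, this step is a [1,6] shift of hydrogen from a methyl group, cis to the dipole on the far carbon of the vinyl group, to the nitrile carbon of an N-vinyl nitrile imine, giving an azine. This shift is one of two rival steps of this nitrile imine, and this calculation does not show it to beat the other, ring closure to a 4H-pyrazole.

What is the molecule on the left? You have a nitrile imine with a triple bond from C6 to N2; N2 bears the formal positive charge and N9 the formal negative charge. N9 stands on C4, and C4 has a double bond to C7 inside a six-membered carbocycle. What is the molecule on the right? It is an uncharged azine, with C1 as a methylene end on the ring. Which bonds are new, and which are gone? H1-C6 forms and H1-C1 breaks. What becomes of the triple bond at C6? C6 holds a double bond to N2 in its place. And at the ring carbons? C7-C4 drops to a single bond, while C1-C7 and C4-N9 each rise to a double bond. The formal charges on N2 and N9 are gone.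

A reaction energy here is the product side's energy less the reactant side's, taken between the reactant and the product, each at its lowest located minimum; a single level serves throughout, B3LYP-D3(BJ)/def2-SVP in the gas phase, for geometries and harmonic frequencies too; throughout this class one molecule becomes another; 298.15 K, every species an ideal gas at 1 atm; the entropy term means minus the temperature times the entropy of the product side less that of the reactant side, so lost entropy shows as a plus. For this step the calculation gives a reaction energy of -19.0 kcal/mol in electronic energy and of -18.4 kcal/mol in free energy: its correction is +0.6 kcal/mol. The entropy term, taken alone, is +0.6 kcal/mol: the number of molecules does not change, so translation stays and most of rotation too. Taking every class together, over 17,607 computed steps in which one molecule becomes another, none larger than 26 non-hydrogen atoms, the median correction is +0.1 kcal/mol, four in five from -1.6 kcal/mol to +3.1 kcal/mol; for a step whose class is not counted, that gives the rule by the count of molecules: the electronic reaction energy as it stands, margin 3.0 kcal/mol. For the 99 steps counted in this class alone the correction has a median of +1.4 kcal/mol and spans +0.6 kcal/mol to +2.5 kcal/mol in four cases of five; the step told here stands at the lower end of that range. The class's own rule puts the reaction energy in free energy of a further step of the class at its electronic reaction energy plus 1.4 kcal/mol, margin 1.1 kcal/mol (that range's widest reach from the median: at least four in five of the counted corrections are inside that margin); neither margin says how accurate a reaction energy is at this level: each measures the spread of the correction; 1.1 kcal/mol on a median correction of 1.4 kcal/mol: more than half: what the class adds for a further step is the direction of the correction more than a number. Here the rule by the count of molecules leaves -19.0 kcal/mol as it stands, and the calculation gives -18.4 kcal/mol: a gap of 0.6 kcal/mol, inside that rule's margin of 3.0 kcal/mol. With the class known, -19.0 kcal/mol plus 1.4 kcal/mol comes to -17.6 kcal/mol, which leaves 0.8 kcal/mol to the computed -18.4 kcal/mol, inside the class's margin of 1.1 kcal/mol; on this step the rule by the count of molecules is the closer of the two. This step's electronic reaction energy is better taken from ωB97M-V/def2-TZVP, which on the same geometries gives -27.0 kcal/mol.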